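At the reactant end of the path the two partners are as drawn. The ketene `C[CH:6]=[C:1]=O` has a chain of two adjacent double bonds running from C6 through C1 to an oxygen atom, and C6 carries a methyl group and a hydrogen. The aldehyde `[O:4]=[CH:5]c1cccs1` has its carbonyl group between C5 and O4, and C5 carries a hydrogen and a thiophene ring. The reaction as drawn is `C[CH:6]=[C:1]=O.c1csc([CH:5]=[O:4])c1>>C[C@@H:6]1[C:1](=O)[O:4][C@@H:5]1c1cccs1`. As drawn, from left to right, this step is a [2+2] cycloaddition of a ketene with a carbonyl compound to a beta-lactone.

The labels show what has to be connected. C6 and C1 come from the ketene, C5 and O4 from the aldehyde. Two bonds form, C6-C5 and C1-O4. In the ketene, C6-C1 drops to a single bond, and in the aldehyde, C5-O4 drops to a single bond. C1 keeps its own oxygen as a carbonyl group, while the methyl group stays on C6 and the thiophene ring stays on C5. The product `C[C@@H:6]1[C:1](=O)[O:4][C@@H:5]1c1cccs1` contains a four-membered ring with one oxygen atom in it. Its ring runs from C6 to C1, on to O4, on to C5 and back to C6.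

Three questions stand open. Where along the path does the transition state lie, and how high is it? Which of the two new bonds has come further at that point? And do those bonds change together or one after the other?

Two conventions apply from here on. Energies are given in electronic energy at B3LYP-D3(BJ)/def2-SVP in the gas phase, unless something else is named, and a barrier is counted from the complex of the two partners. In the same way, by bond order is meant the Wiberg bond order in the IAO basis. The account below stays with the two new bonds.

The place to look in the molecule is the pair of contacts between the partners, C1-O4 on the oxygen side and C6-C5 on the carbon side. 25% into the stretch of the path in which the bonds change, the electronic energy at B3LYP-D3(BJ)/def2-SVP in the gas phase stands at 23.1 kcal/mol above the complex of the two partners; C6-C5 is 2.60 Å long (bond order 0.17), C1-O4 is 1.69 Å long (0.51).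

Where, then, is the saddle point of this path? The transition state lies at 29% of the stretch of the path in which the bonds change. Judged by how far the bond changes have come, the transition state is early. The saddle point carries a 23.2 kcal/mol barrier in electronic energy above the complex of the two partners at B3LYP-D3(BJ)/def2-SVP in the gas phase. Beside it stands a 28.2 kcal/mol barrier in electronic energy above the complex of the two partners at ωB97M-V/def2-TZVP//B3LYP-D3(BJ)/def2-SVP in the gas phase.

Which contact has come further at this saddle point? C1-O4 is further along than C6-C5 at the transition state.

What does the whole stretch say about the sequence of the two bonds? Along the path the bonds change in one stage. Along the path C1-O4 changes before C6-C5. Each bond has its own place on the path: C1-O4 is half changed at 26% of the stretch of the path in which the bonds change, and C6-C5 is half changed at 54% of that stretch.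

Beyond the saddle point the eye moves to the contact between C6, with its methyl group, and C5, with its thiophene ring. 74% into the stretch of the path in which the bonds change, the electronic energy at B3LYP-D3(BJ)/def2-SVP in the gas phase stands at 11.5 kcal/mol above the complex of the two partners; C6-C5 is 1.92 Å long (bond order 0.73), C1-O4 is 1.41 Å long (0.92). At 74% of that stretch the path is not yet at its end: the energy there lies 34.4 kcal/mol above the minimum at the product end of the path. The calculation gives a -22.9 kcal/mol reaction energy in electronic energy between the minima at the two ends of the path at B3LYP-D3(BJ)/def2-SVP in the gas phase.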